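`O=c1o[cH:8][c:1](C(F)(F)F)[cH:7][cH:6]1.CC(C)(C)[C:5]#[CH:3]>>CC(C)(C)[C:5]1=[CH:3][C@H:8]2OC(=O)[C@@H:6]1[CH:7]=[C:1]2C(F)(F)F`

`O=c1o[cH:8][c:1](C(F)(F)F)[cH:7][cH:6]1.c1csc([C:5]#[CH:3])c1>>O=C1O[C@H:8]2[C:1](C(F)(F)F)=[CH:7][C@@H:6]1[C:5](c1cccs1)=[CH:3]2`

As drawn, from left to right, either reaction is a Diels-Alder reaction of a 2-pyrone with an alkyne.

The tert-butyl member and the 2-thienyl member share one pyrone, a six-membered ring of five carbons and one oxygen, with a carbonyl group on a carbon beside that oxygen. Around the rest of the ring, C8 stands next to the ring oxygen, C6 stands next to the carbonyl carbon, and C1 and C7 link these two; C1 carries a trifluoromethyl group. The partner in each reaction is a terminal alkyne, in which C3 bears hydrogen and C5 bears the substituent. In both reactions two bonds form, C6-C5 and C8-C3, and no bond is drawn as breaking. C5-C3 goes from a triple bond to a double bond, C7-C1 rises to a double bond, and C6-C7 and C1-C8 each drop to a single bond. The one group that is changed stands on C5, an atom that gains a new bond. In the tert-butyl member it is a quaternary carbon carrying three methyl groups. The 2-thienyl group is a five-membered ring of four carbons and one sulfur, bonded through the carbon beside the sulfur. Each product is a bicyclic lactone in which C6 and C8 are linked by three bridges of two atoms each: the ring oxygen with the carbonyl carbon, C7 with C1, and C5 with C3.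

No structure is optimised anew for the other kind of energy: geometries and harmonic frequencies are those of B3LYP-D3(BJ)/def2-SVP; the numbers compared are barriers at B3LYP-D3(BJ)/def2-SVP in the gas phase; either member's barrier starts from the separated molecules; at 1.0 kcal/mol or less a gap counts as too close to call; 298.15 K and 1 atm, ideal gas, are the conditions of the free energies; the free energy, unlike the electronic energy, counts that two separate molecules give up free motion to reach one saddle point. In electronic energy the barrier is 17.1 kcal/mol for the tert-butyl member and 13.8 kcal/mol for the 2-thienyl member, a gap of 3.3 kcal/mol with the 2-thienyl member as the lower. The tert-butyl member comes to a barrier of 29.9 kcal/mol in free energy, the 2-thienyl member to one of 26.4 kcal/mol: the two lie 3.5 kcal/mol apart, and the 2-thienyl member has the lower barrier. The change from electronic energy to free energy moves the tert-butyl member's barrier by +12.8 kcal/mol and the 2-thienyl member's by +12.6 kcal/mol; with its sign, as the 2-thienyl member's barrier less the tert-butyl member's, the gap reads -3.3 kcal/mol and then -3.5 kcal/mol: a move of 0.2 kcal/mol. For the 533 pairs counted in this class, which 315 reactions make up, barriers move by 13.3 kcal/mol in the median, gaps by 0.6 kcal/mol, each taken without its sign; in eight of ten pairs the gap moves by 1.9 kcal/mol at most; counted over the 344 pairs whose gap is called in electronic energy: the same order in free energy in 265, the other order in 4, too close to call in 75; this pair is among those counted. When a further pair of the class is taken up, the gap in electronic energy stands for the gap in free energy, give or take 1.9 kcal/mol in eight cases of ten; against a gap's 0.6 kcal/mol, a barrier's own median move is 13.3 kcal/mol: twice as much or more; these numbers leave aside how near the harmonic treatment comes to the truth. This pair's own move of the gap, 0.2 kcal/mol, lies within the 1.9 kcal/mol of eight in ten; and the order stands: the lower barrier is the 2-thienyl member's in electronic energy and in free energy.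

How often such an estimate holds was counted on some computed cases of the class; for further cases it may hold less often.

With the geometries unchanged, a better level, ωB97M-V/def2-TZVP, gives electronic barriers of 22.2 kcal/mol for the tert-butyl member and 24.6 kcal/mol for the 2-thienyl member. By those values the tert-butyl member has the lower barrier, the reverse of the order found above. In free energy, by the same corrections as above, they become 35.0 kcal/mol for the tert-butyl member and 37.2 kcal/mol for the 2-thienyl member, so there the tert-butyl member has the lower barrier, the reverse of the order found above.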